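Student: What happens in this step, `CC[C@H](C)CC[C@@]1(C)O[C@@H]1c1c(C)c(OC[CH:3]=[CH2:4])[c:2]c2c1[nH]c1c(O)ccc(CO)c12>>CC[C@H](C)CC[C@@]1(C)O[C@@H]1c1c(C)c2[c:2](c3c1[nH]c1c(O)ccc(CO)c13)[C@H:3]([CH2:4])CO2`, and how high is its barrier?

Tutor: Begin with the bonds: C3-C2 forms, C4-C3 falls to a single bond, and no drawn bond breaks. As drawn, the step is a five-membered ring closure by an aryl radical on an allyl group.

Now look at what sits on those atoms. C2 is a ring carbon, drawn with an unpaired electron and bearing no hydrogen. Its neighbour in that ring carries the oxygen of the allyl group, and the next ring carbon along bears a methyl group. From the oxygen, a methylene group links to C3. C3 bears one hydrogen and is double-bonded to C4, the terminal methylene carbon. The new ring holds C2, C3, that linking methylene carbon, the oxygen and the ring carbon bearing it. In the product, C3 is a stereocentre, and C4 is a methylene group with the unpaired electron.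

Two questions are open. How close are C3 and C2 at the saddle, and how far has C4-C3 stretched there? The computed geometry has C3-C2 of length 2.25 Å in the transition state and C4-C3 at 1.35 Å at the saddle. For comparison, the other side of the step shows C4-C3 measuring 1.32 Å at the reactant end. The new ring has C3-C2 at 1.52 Å at the path's product end, and C4-C3, outside that ring, is at 1.49 Å in the path's last minimum.

What is the barrier, then? For the energies, the scale is gas-phase electronic energy, from the minimum on the reactant side. A neural network potential named OrbMol v2 yielded both energies and geometries. This step has a 4.6 kcal/mol barrier. And where does it finish? The step closes with a reaction energy that comes to -31.0 kcal/mol between the two end minima. The barrier comes from a single starting conformer. The potential approximates ωB97M-V/def2-TZVPD.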